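Four bonds are at stake in `COC[c:9]1nc[cH:8][n:4][n:3]1.Fc1ccc([C:7]#[CH:6])cc1>>COC[c:9]1nc[cH:8][cH:6][c:7]1-c1ccc(F)cc1.[N:4]#[N:3]`: C9-C7 and C8-C6 form, and C9-N3 and N4-C8 break. Let us take the drawing slowly. The molecule on the left is a six-membered ring with three nitrogen atoms. C9 carries the methoxymethyl group, and C7 of the alkyne brings the fluorophenyl ring. N3 and N4 depart as dinitrogen, and C6 and C7 take their places in the ring. The ring on the right is six-membered too, and it holds one nitrogen atom.

As drawn, from left to right, this step is a Diels-Alder reaction of a triazine or pyridazine with an alkyne in which dinitrogen leaves in the same kinetic step. From the saddle point the path followed at this level leads down to the aromatic ring and dinitrogen and passes the bicyclic adduct's geometry without stopping at a minimum.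

Two questions go on the board. How high is the saddle point of this step? And what becomes of that number as we move from one kind of energy to the next?

Any height needs a convention: unless something else is named, barriers are counted from the separated molecules and given in electronic energy, in the gas phase, at ωB97M-V/def2-TZVP//B3LYP-D3(BJ)/def2-SVP. The calculation gives a 23.5 kcal/mol barrier in electronic energy above the separated molecules at ωB97M-V/def2-TZVP//B3LYP-D3(BJ)/def2-SVP in the gas phase. We start from this bare electronic energy and take one term at a time.

Bringing in the zero-point term, we arrive at a 24.2 kcal/mol barrier in electronic energy with zero-point energy above the separated molecules at ωB97M-V/def2-TZVP//B3LYP-D3(BJ)/def2-SVP in the gas phase. Going from electronic energy to electronic energy with zero-point energy at B3LYP-D3(BJ)/def2-SVP in the gas phase moves the barrier, counted from the separated molecules, by 0.7 kcal/mol: the two values count as about the same. Next on the board stands a 23.7 kcal/mol barrier in enthalpy above the separated molecules at ωB97M-V/def2-TZVP//B3LYP-D3(BJ)/def2-SVP in the gas phase. Going from electronic energy to enthalpy at B3LYP-D3(BJ)/def2-SVP in the gas phase moves the barrier, counted from the separated molecules, by 0.2 kcal/mol: the two values count as about the same.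

Now we pass to free energy. The free energy of activation is the Gibbs energy of the saddle point minus that of the reactants in their standard state, the quantity that enters the rate through transition state theory. With the plain harmonic treatment, the saddle point stands at a 37.4 kcal/mol barrier in free energy (harmonic, 1 atm) above the separated molecules at ωB97M-V/def2-TZVP//B3LYP-D3(BJ)/def2-SVP in the gas phase. Going from electronic energy to free energy (harmonic, 1 atm) at B3LYP-D3(BJ)/def2-SVP in the gas phase raises the barrier, counted from the separated molecules, by 13.9 kcal/mol.

Then we turn to the treatment of the low modes, and the climb comes out as a 38.3 kcal/mol barrier in free energy (low modes after Grimme, 1 atm) above the separated molecules at ωB97M-V/def2-TZVP//B3LYP-D3(BJ)/def2-SVP in the gas phase. Going from electronic energy to free energy (low modes after Grimme, 1 atm) at B3LYP-D3(BJ)/def2-SVP in the gas phase raises the barrier, counted from the separated molecules, by 14.8 kcal/mol.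

Last comes the standard state. The harmonic treatment now gives a 35.5 kcal/mol barrier in free energy (harmonic, 1 M) above the separated molecules at ωB97M-V/def2-TZVP//B3LYP-D3(BJ)/def2-SVP in the gas phase. Our low-mode treatment gives a 36.4 kcal/mol barrier in free energy (low modes after Grimme, 1 M) above the separated molecules at ωB97M-V/def2-TZVP//B3LYP-D3(BJ)/def2-SVP in the gas phase.

Where does the step lead? The step has a reaction energy that comes to -94.0 kcal/mol in electronic energy between the minima at the two ends of the path at B3LYP-D3(BJ)/def2-SVP in the gas phase. The step has a reaction energy that comes to -96.6 kcal/mol in electronic energy between the minima at the two ends of the path at ωB97M-V/def2-TZVP//B3LYP-D3(BJ)/def2-SVP in the gas phase.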